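On seeing `C(=C\[C@@H]1CC[C@](CC#CC(O)(C(F)(F)F)C(F)(F)F)(C1(C)C)C)/C=C1\C[C@@H:4]([CH2:9][C@H](O)C1)[O:1][C:3](C)=[O:6]>>[OH:6][C:3](C)=[O:1].CC1([C@@](CC#CC(C(F)(F)F)(C(F)(F)F)O)(CC[C@H]1/C=C/C=C1\C[CH:4]=[CH:9][C@@H](C1)O)C)C` the forecaster thought at once of the ester group reaching over to a neighbouring hydrogen. As drawn, the step is a loss of acetic acid from an acetate. The six-membered carbon ring of the reactant carries a hydroxyl group and the acetate. C4 bears the acetate through O1, C9 is the neighbouring ring carbon that bears H9, and C3 is the carbonyl carbon that bears O6. Between the two sides O6-H9 forms while O1-C4 and C9-H9 break. In the product C4-C9 becomes double, C3-O1 turns into a double bond, and C3-O6 turns into a single bond.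

The forecaster pictured a cyclic transition state with O6 taking H9 from C9. It reasoned that the step would be concerted in the gas phase with no acid or base to assist. The forecaster expected the cleavage of O1-C4 to run ahead of the proton transfer. It expected partial cationic character at C4 and partial anionic character on the acetate unit. The forecaster reasoned that the ring frame would let an adjacent hydrogen lie on the same face as the ester. It judged that a secondary C4 would give moderate stabilisation of the developing charge. The diene was thought to lie too far away to conjugate with the new double bond. The forecaster argued that the hydroxyl group would slightly disfavour positive charge at C4, and that it would make H9 slightly more acidic. These two effects should roughly cancel. The forecaster assumed that the trifluoromethyl groups and the alkyne would play no part. It reasoned that the entropy change would be small, so free energy should lie close to enthalpy. The forecaster expected O1-C4 to be heavily stretched at the transition state. It pictured H9 in mid-flight and slightly nearer carbon.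

OrbMol v2 (a neural network potential) gave the energies and geometries. The potential mimics ωB97M-V in def2-TZVPD. Every electronic energy holds a correction from a small network trained on related steps at the potential's target DFT level. Gas-phase free energy (Grimme's treatment of low modes, 298 K, 1 atm) is meant, measured from the reactant-side minimum. The climb comes out as a 42.9 kcal/mol barrier. The blind forecast of 44.0 kcal/mol for the barrier lies 1.1 kcal/mol over the calculated value. The step as a whole carries an energy change of 1.9 kcal/mol between the path's two minima, where the products remain together as one complex. The barrier is that of one starting conformer.

Now the bonds, where GFN2-xTB yielded the bond orders, of Wiberg's kind. Around C3 the saddle point shows a C3-O6 bond order of 1.40 at the transition state and a C3-O1 bond order of 1.50. The ring bond between the two reacting carbons has a C4-C9 bond order of 1.36. At the hydrogen's new partner the optimised structure has O6-H9 measuring 1.38 Å in the transition state and an O6-H9 bond order of 0.30. The product holds O6-H9 measuring 0.99 Å at the path's product end.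

The bond to the acetate oxygen shows an O1-C4 bond order of 0.28 at the saddle point. The computation finds O1-C4 of length 1.44 Å at the start of the path and O1-C4 measuring 2.08 Å in the transition state. The forecast of 2.10 Å for O1-C4 is 0.02 Å longer than the calculated value.

At the ring carbon that gives up its hydrogen, the saddle point shows a C9-H9 bond order of 0.50. The computed geometries have C9-H9 at 1.09 Å at the reactant end of the path and C9-H9 measuring 1.27 Å at the saddle point. The forecast of 1.30 Å for C9-H9 is 0.03 Å longer than the calculated value. A hydrogen bond that is not drawn joins the former H9 to a hydroxyl oxygen at the end. Not drawn is a hydrogen bond at the end, from a hydroxyl hydrogen to O1. A hydrogen bond that is not drawn joins a hydroxyl hydrogen to O6 in the transition state. The correction enters the electronic energy only, and the thermal terms are the potential's own.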